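Two molecules stand on the left of this step. In `CS(=O)(=O)[N:2]=[N+:6]=[N-:4]` the methylsulfonyl group sits on N2, at one end of the nitrogen chain N2, N6, N4, and N4 at the other end carries no substituent. In `CC(C)O[CH:9]=[CH2:7]` the isopropoxy group sits through its oxygen on C9, and the neighbour C7 is a methylene end.

What do the two molecules make? The step as drawn is `CS(=O)(=O)[N:2]=[N+:6]=[N-:4].CC(C)O[CH:9]=[CH2:7]>>CC(C)O[C@H:9]1[N:2](S(C)(=O)=O)[N:6]=[N:4][CH2:7]1`. N2 becomes bonded to C9 and N4 to C7, so two bonds form, N2-C9 and N4-C7, and the product holds a ring of five atoms: C9, N2, N6, N4 and C7. In that ring the methylsulfonyl group and the isopropoxy group stand on neighbouring atoms, N2 and C9. C9-C7 drops to a single bond, and N2-N6 drops to a single bond. The step drawn here, read from left to right, is a 1,3-dipolar cycloaddition of an azide to an alkene.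

Where does the geometry come from? The saddle point, at which the reacting atoms form a ring of five atoms, and the minima on both sides were optimised at B3LYP-D3(BJ)/def2-SVP; the other two levels here are single points on those structures. How high is the barrier at each level, and how far apart do the levels place it? Unless something else is named, barriers are counted from the separated molecules and given in electronic energy, in the gas phase, at B3LYP-D3(BJ)/def2-SVP. For the geometry's own level the calculation arrives at a barrier that comes to 3.9 kcal/mol above the separated molecules, in electronic energy at B3LYP-D3(BJ)/def2-SVP in the gas phase. The overall step comes with a -30.3 kcal/mol reaction energy between the separate, relaxed molecules of the two sides, in electronic energy at B3LYP-D3(BJ)/def2-SVP in the gas phase.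

What does a single point at M06-2X/6-31G(d) make of this saddle point? It returns a barrier that comes to 9.7 kcal/mol above the separated molecules, in electronic energy at M06-2X/6-31G(d)//B3LYP-D3(BJ)/def2-SVP in the gas phase. The overall step carries a -36.1 kcal/mol reaction energy between the separate, relaxed molecules of the two sides, in electronic energy at M06-2X/6-31G(d)//B3LYP-D3(BJ)/def2-SVP in the gas phase. From B3LYP-D3(BJ)/def2-SVP to M06-2X/6-31G(d)//B3LYP-D3(BJ)/def2-SVP the barrier, counted from the separated molecules, rises by 5.8 kcal/mol; both barriers are in electronic energy in the gas phase.

Now the remaining single point, at ωB97X-D/def2-TZVP. The saddle point comes out with a barrier that comes to 14.0 kcal/mol above the separated molecules, in electronic energy at ωB97X-D/def2-TZVP//B3LYP-D3(BJ)/def2-SVP in the gas phase. For the overall step the calculation has a -27.3 kcal/mol reaction energy between the separate, relaxed molecules of the two sides, in electronic energy at ωB97X-D/def2-TZVP//B3LYP-D3(BJ)/def2-SVP in the gas phase. From B3LYP-D3(BJ)/def2-SVP to ωB97X-D/def2-TZVP//B3LYP-D3(BJ)/def2-SVP the barrier, counted from the separated molecules, rises by 10.1 kcal/mol; both barriers are in electronic energy in the gas phase.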